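Begin with what is drawn: `C(CCOc1nsnc1C1=CC[C@H](C)N(C1)C)[CH:1]=[CH2:5].C1C([C:3]#[N+:2][O-:4])CCCC1>>O(CCC[C@@H:1]1[CH2:5][C:3](=[N:2][O:4]1)C1CCCCC1)c1c(C2=CC[C@@H](N(C)C2)C)nsn1`. In kind, the step is a cycloaddition of a nitrile oxide to a terminal alkene.

What can be read off before any calculation? On the left, C1 and C5 are the two alkene carbons, and C5 carries two hydrogens. A chain of three methylene groups joins C1 to an ether oxygen. That oxygen stands on a five-membered ring holding sulfur and two nitrogens, and this ring bears a six-membered ring with one nitrogen. In the nitrile oxide, a cyclohexyl ring stands on C3, C3 is bonded to N2, and N2 is bonded to O4. On the right, C5-C3 and C1-O4 are new bonds. C5-C1 drops to a single bond, and C3-N2 is drawn double where the left side draws it triple.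

The structures leave three things open: the height of the barrier and the length of each new bond at the transition state. What could be said without a calculation? The forecaster was shown the structures, the bonds that change, the method and what was asked, but no number. The forecaster judged that the two rings and the ether oxygen should have little electronic effect on the alkene. It expected carbon-carbon bonding to be ahead of carbon-oxygen bonding in an early transition state. The forecaster reasoned that the alkyl substituent on C1 should lengthen the oxygen contact a little further. The main cost was thought to be bending the linear dipole and slightly pyramidalizing the alkene. The forecaster argued that alkyl donation on both partners and dispersion contact should lower the barrier somewhat.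

Each of these claims needs a number. The source of the geometries and energies is a neural network potential named OrbMol v2. The potential approximates ωB97M-V with def2-TZVPD. A small network trained on like steps at the potential's target DFT level corrected both geometries and energies. The scale is gas-phase electronic energy, from the separated molecules.

What is the barrier? The calculation yields an 8.5 kcal/mol barrier. The blind guess of 10.0 kcal/mol for the barrier was 1.5 kcal/mol too high. What separates the two sides? Here the computed value is a -53.3 kcal/mol reaction energy between the separated, relaxed molecules of the two sides. The barrier belongs to one starting conformer.

Next, what is happening to the bonds at the transition state? The charges and the Wiberg bond orders were computed with GFN2-xTB. For the two new bonds, the structure shows a bond order of 0.25 for C5-C3 in the transition structure and a bond order of 0.18 for C1-O4. Beside them the same structure has a bond order of 1.70 for C5-C1, a bond order of 2.11 for C3-N2 and a bond order of 1.35 for N2-O4. How is charge shared between the partners? The substrate has given up electron density at the saddle point, and the cyclohexyl nitrile oxide has taken up electron density at the transition state.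

That leaves the lengths, and C5-C3 comes up for checking now. In the product, the computed structure has C5-C3 at 1.51 Å at the product end of the path; at the saddle point the computation finds a C5-C3 distance of 2.21 Å at the saddle. The guess of 2.23 Å for C5-C3 turned out 0.02 Å too long. The same check remains for C1-O4. The product shows C1-O4 of length 1.45 Å at the end of the path, and the transition state shows C1-O4 measuring 2.27 Å at the transition state. The forecast of 2.42 Å for C1-O4 lay 0.15 Å too long.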